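Which groups sit on the reacting atoms of `CN(C)C(=O)[C@H:5]1[CH2:6][C:8](=O)[CH2:1]1>>CN(C)C(=O)[CH:5]=[CH2:1].O=[C:8]=[CH2:6]`? C5 bears a dimethylamide group, joined through its carbonyl carbon, and one hydrogen. C8 is a ketone carbon and bears the oxygen. C1 and C6 are methylene carbons, and each links C5 to C8.

The step drawn here, read from left to right, is a [2+2] cycloreversion of a cyclobutanone to a ketene and an alkene.

What does the reactant look like as a whole? The molecule `CN(C)C(=O)[CH:5]1[CH2:6][C:8](=O)[CH2:1]1` is a cyclobutanone whose ring of four carbons runs C5, C6, C8, C1 and back to C5. The dimethylamide group stands on the ring carbon across from the ketone carbon.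

Which bonds are lost? Two ring bonds break, C6-C5 and C1-C8, and these two share no atom.

What is new in the products? C6-C8 rises to a double bond, and C8 now carries two double bonds, one to C6 and one to its oxygen: this is the ketene `[CH2:6]=[C:8]=O`, with C6 as its methylene end. C5-C1 rises to a double bond in the alkene `[CH2:1]=[CH:5]C(=O)N(C)C`, with C1 as its methylene end.

The geometries come from B3LYP-D3(BJ)/def2-SVP; the barriers, electronic energies in the gas phase, count from the reactant at its lowest located minimum. -3.1 kcal/mol: by so much this step's barrier moves from B3LYP-D3(BJ)/def2-SVP, 48.9 kcal/mol, to B3LYP-D3(BJ)/def2-TZVP, 45.8 kcal/mol. The 44 steps of its class computed alike show -3.5 kcal/mol in the median for that change, eight of ten between -4.3 kcal/mol and -3.1 kcal/mol: this step lies at the upper edge of that span. The barrier at B3LYP-D3(BJ)/def2-TZVP of a next step computed alike is estimated by its barrier at B3LYP-D3(BJ)/def2-SVP with the class's median added, give or take 0.8 kcal/mol: the sum lay that near in eight of ten or more of the steps counted. This step's own barriers, 48.9 kcal/mol at B3LYP-D3(BJ)/def2-SVP and 45.8 kcal/mol at B3LYP-D3(BJ)/def2-TZVP, differ by 3.1 kcal/mol; the sum with the median, 45.4 kcal/mol, is 0.4 kcal/mol off, within the allowance. This step belongs to the 44 steps counted. With the geometries unchanged, a better level, ωB97M-V/def2-TZVP, gives this step a barrier of 55.9 kcal/mol.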